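`O=c1o[cH:3][cH:6][cH:4][cH:2]1.c1cc([CH:8]=[CH2:5])cs1>>O=C1O[C@@H:3]2[CH:6]=[CH:4][C@H:2]1[CH2:5][C@@H:8]2c1ccsc1`

`O=c1o[cH:3][cH:6][cH:4][cH:2]1.C1CC1[CH:8]=[CH2:5]>>O=C1O[C@H:3]2[CH:6]=[CH:4][C@@H:2]1[CH2:5][C@H:8]2C1CC1`

One class holds both reactions shown: taken from left to right as drawn, either one is a Diels-Alder reaction of a 2-pyrone with an alkene.

Both the 3-thienyl member and the cyclopropyl member have the same pyrone on the left-hand side, in which C3 is bonded to the ring oxygen and C2 to the carbonyl carbon. Beside it stands an alkene with the double bond C5-C8, where C5 is a methylene end and C8 carries the group. The right-hand side of each member is a single bicyclic molecule. It has two bonds that the left-hand side lacks, C2-C5 and C3-C8, and these close a new six-membered ring through C2, C4, C6, C3, C8 and C5. No bond breaks. C5-C8 drops to a single bond, as do C2-C4 and C6-C3, and C4-C6 rises to a double bond. The one group that is changed stands on C8: in the 3-thienyl member it is a five-membered ring holding one sulfur atom, joined through a ring carbon that is not bonded to sulfur, and in the cyclopropyl member a three-membered ring of carbons. On the left-hand side this group sits on the alkene carbon C8. On the right-hand side it sits on C8 as a ring atom, bonded to both C3 and C5.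

Which member has the lower, that is the more negative, reaction energy is said only for differences above 1.0 kcal/mol; a reaction energy is, for both members, the difference between the separate, relaxed molecules of the two sides, left-hand side subtracted from right-hand side; the level B3LYP-D3(BJ)/def2-SVP and the gas phase are common to the four reaction energies; reactants and products keep the structures optimised at B3LYP-D3(BJ)/def2-SVP, where their harmonic frequencies are computed as well; the zero-point-corrected energy of a molecule is its electronic energy together with what its harmonic vibrations hold at absolute zero.

In electronic energy the 3-thienyl member shows a reaction energy of -23.1 kcal/mol, the cyclopropyl member one of -25.5 kcal/mol; the cyclopropyl member's reaction energy is the lower of the two, by 2.4 kcal/mol.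

In the zero-point-corrected energy the reaction energy of the 3-thienyl member is -18.5 kcal/mol and that of the cyclopropyl member -20.7 kcal/mol; the cyclopropyl member's reaction energy is the lower of the two, by 2.2 kcal/mol.

The difference, the cyclopropyl member's reaction energy less the 3-thienyl member's, is itself a reaction energy: that of a formal exchange, the cyclopropyl member's reaction run forwards and the 3-thienyl member's run backwards.

The 3-thienyl member's reaction energy shifts by +4.6 kcal/mol between electronic energy and the zero-point-corrected energy; the cyclopropyl member's shifts by +4.8 kcal/mol; the difference was -2.4 kcal/mol and becomes -2.2 kcal/mol: a change of 0.2 kcal/mol.

For this class the count runs over 178 pairs, which draw on 125 reactions: signs aside, the median is 4.7 kcal/mol for a reaction energy's shift and 0.1 kcal/mol for a difference's change, and 0.3 kcal/mol bounds the change in eight pairs out of ten; of 124 pairs with a lower member in electronic energy, that member is still the lower in the zero-point-corrected energy in 115, the other one in none, and the call is too close in 9; this pair is part of that count.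

Looking ahead to the next pair of this class, no correction is applied: the difference in electronic energy is taken over in the zero-point-corrected energy, and eight times out of ten that misses by 0.3 kcal/mol or less; in 115 of the 124 ranked pairs the lower member stays the same; single reaction energies are shifted at least twice as much, 4.7 kcal/mol against 0.1 kcal/mol in the median; the accuracy of the harmonic treatment is not what these counts test.

In this pair the difference changes by 0.2 kcal/mol, within the rule's 0.3 kcal/mol; and the cyclopropyl member keeps the lower reaction energy from electronic energy to the zero-point-corrected energy.

How often such an estimate holds was counted on some computed cases of the class; for further cases it may hold less often.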